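In `C[C:1](=[O:4])/[C:5](C#N)=[C:6](/C)[CH3:7]>>C/[C:1]([OH:4])=[C:5](\C#N)[C:6](C)=[CH2:7]`, the cyano member of this series, H7-C7 has to break and H7-O4 has to form. That is the whole job of the hydrogen: H7 leaves C7, a methyl carbon on C6, and ends up on O4, the carbonyl oxygen on C1. The skeleton has to answer for that move. In the drawn product C7-C6 rises to a double bond and C5-C1 rises to a double bond, while C6-C5 drops to a single bond and C1-O4 drops to a single bond. I read it as a chain: O4, C1, C5, C6 and C7 lie in a row, and H7 travels from one end of that row to the other. What goes in has a carbonyl joined to a carbon-carbon double bond. What comes out has a hydroxyl group on O4 and a methylene end at C7. Every member makes this same shift, and the labels mean the same atoms in each of them. C1 keeps its methyl group from start to finish, and C6 keeps its second methyl group.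

What differs is one group, and it sits on C5. Member by member, it is the cyano group in `C[C:1](=[O:4])[C:5](C#N)=[C:6](C)[CH3:7]`, the methyl group in `C[C:1](=[O:4])[C:5](C)=[C:6](C)[CH3:7]`, the ethoxycarbonyl group in `CCOC(=O)[C:5]([C:1](C)=[O:4])=[C:6](C)[CH3:7]`, the methoxy group in `CO[C:5]([C:1](C)=[O:4])=[C:6](C)[CH3:7]` and the acetoxy group in `CC(=O)O[C:5]([C:1](C)=[O:4])=[C:6](C)[CH3:7]`. C5 stands in the middle of the row, two bonds from O4 and two bonds from C7, and it neither gives up nor takes on the hydrogen. The group is attached directly to neither O4 nor C7. C5 does take part in the shift of the double bond, though: as drawn it starts out double-bonded to C6 and finishes double-bonded to C1. The group therefore sits on a doubly bonded carbon at both ends of the reaction, and only the partner in that double bond changes.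

Sorting by the atom that joins the group to C5 gives two sets. The cyano, methyl and ethoxycarbonyl groups are joined through carbon, and the methoxy and acetoxy groups through oxygen. Inside the carbon set, the joining carbon of the cyano group carries a carbon-nitrogen triple bond, that of the ethoxycarbonyl group carries a carbon-oxygen double bond, and that of the methyl group has single bonds alone. Inside the oxygen set, the joining oxygen of the methoxy group bears a methyl group, and that of the acetoxy group bears a carbonyl carbon. The ethoxycarbonyl and acetoxy members each bring along a second carbonyl besides the one at C1. In the ethoxycarbonyl member its carbon stands directly on C5, and in the acetoxy member an oxygen lies in between.

That leaves some plain questions for anyone choosing among these five. How high is the climb for each one? Do the two sets drawn above stay apart in the numbers? And what else changes from member to member alongside the climb?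

To put figures on it, the terms have to be clear: barriers are counted from the minimum at the reactant end of the path; unless something else is named they are given in electronic energy, in the gas phase, at ωB97M-V/def2-TZVP//B3LYP-D3(BJ)/def2-SVP. Now the five climbs. In rising order of the barrier in electronic energy above the minimum at the reactant end of the path at ωB97M-V/def2-TZVP//B3LYP-D3(BJ)/def2-SVP in the gas phase: the ethoxycarbonyl member, 26.8 kcal/mol; the cyano member, 28.8 kcal/mol, and the methyl member, 28.9 kcal/mol, about the same; the acetoxy member, 31.8 kcal/mol, and the methoxy member, 31.8 kcal/mol, about the same. The spread across the five comes to a range of 5.0 kcal/mol between the lowest and the highest value of the barrier in electronic energy above the minimum at the reactant end of the path at ωB97M-V/def2-TZVP//B3LYP-D3(BJ)/def2-SVP in the gas phase in the series.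

The top of the climb is the next place to look. The bond orders are of Wiberg's kind, in the IAO basis, at B3LYP-D3(BJ)/def2-SVP. Where along the path does that top lie? The transition state is central in all five members. Take the two bonds to H7, starting from the carbon-joined set: H7-O4 stands at 48% of its change in bond order at the transition state of the ethoxycarbonyl member, and H7-C7 stands at 53% of its change in bond order. From the oxygen-joined set, H7-O4 stands at 52% of its change in bond order at the transition state of the methoxy member, and H7-C7 stands at 56% of its change in bond order. Are the two bonds in balance at that point? At the transition state of the ethoxycarbonyl member, H7-C7 and H7-O4 are about equally far along, and at the transition state of the methoxy member, H7-C7 and H7-O4 are about equally far along.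

One figure per member makes the five easy to hold side by side. The two forming and breaking bonds have made 53% of their change in bond order on average at the transition state of the cyano member, and the two forming and breaking bonds have made 54% of their change in bond order on average at the transition state of the methyl member. The two forming and breaking bonds have made 51% of their change in bond order on average at the transition state of the ethoxycarbonyl member, and the two forming and breaking bonds have made 54% of their change in bond order on average at the transition state of the methoxy member. The two forming and breaking bonds have made 54% of their change in bond order on average at the transition state of the acetoxy member. How evenly do the changes run along the row of atoms? The calculation returns a synchronicity of 0.95 at the transition state of the cyano member, a synchronicity of 0.95 at the transition state of the ethoxycarbonyl member and a synchronicity of 0.96 at the transition state of the methyl member. The remaining two carry a synchronicity of 0.96 at the transition state of the methoxy member and a synchronicity of 0.96 at the transition state of the acetoxy member.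

The other end of the path comes next, with the drawn product set against the starting material for each group on C5. In rising order of the reaction energy in electronic energy between the minima at the two ends of the path at ωB97M-V/def2-TZVP//B3LYP-D3(BJ)/def2-SVP in the gas phase: the ethoxycarbonyl member, 5.1 kcal/mol; the cyano member, 8.8 kcal/mol, and the methyl member, 9.1 kcal/mol, about the same; the methoxy member, 11.7 kcal/mol, and the acetoxy member, 12.6 kcal/mol, about the same. Does the reaction energy go along with the barrier here? Among the five members, in every pair that differs in both, the lower barrier in electronic energy above the minimum at the reactant end of the path at ωB97M-V/def2-TZVP//B3LYP-D3(BJ)/def2-SVP in the gas phase goes with the lower reaction energy between the minima at the two ends of the path.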